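`Clc1ccc([C:1]#[N+:4][S-:9])cc1.c1coc([C:7]#[CH:8])c1`

Notes to self on this one. C1 is the nitrile sulfide carbon, and it carries a phenyl ring with chlorine para to it. C1 is triply bonded to N4, which has the formal plus charge, and S9 on N4 has the formal minus charge. On the alkyne, C7 carries a furan ring, joined through the ring carbon next to the oxygen, and C8 at the other end of the triple bond carries a lone hydrogen. The step as drawn: `Clc1ccc([C:1]#[N+:4][S-:9])cc1.c1coc([C:7]#[CH:8])c1>>Clc1ccc(-[c:1]2[n:4][s:9][cH:8][c:7]2-c2ccco2)cc1`.

As drawn, from left to right, this step is a 1,3-dipolar cycloaddition of a nitrile sulfide to an alkyne.

Two bonds form, C1-C7 and S9-C8. The new five-membered ring runs C1, N4, S9, C8, C7. In the product, C1 holds the chlorophenyl ring, the neighbouring C7 holds the furan, and C8 keeps its hydrogen between C7 and S9.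

The saddle point and the minima on both sides were optimised at B3LYP-D3(BJ)/def2-SVP, and every other level here is a single point on those geometries. Three questions for this one saddle point. Which way does each other level shift the barrier, and by how much? How high is the barrier at each level? What reaction energy comes with each level?

What follows is electronic energy at B3LYP-D3(BJ)/def2-SVP in the gas phase wherever nothing else is named, with each barrier counted from the separated molecules.

Now the shifts, one basis set after the other. Set against B3LYP-D3(BJ)/def2-SVP, M06-2X/6-311+G(d,p)//B3LYP-D3(BJ)/def2-SVP raises the barrier, counted from the separated molecules, by 3.6 kcal/mol, both in electronic energy in the gas phase. Next, set against B3LYP-D3(BJ)/def2-SVP, M06-2X/6-31G(d)//B3LYP-D3(BJ)/def2-SVP raises the barrier, counted from the separated molecules, by 3.9 kcal/mol, both in electronic energy in the gas phase.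

Now the heights themselves, with the geometry's own level at the head and then the same order as the shifts. On the geometries optimised at B3LYP-D3(BJ)/def2-SVP, the saddle point's and those of the minima on both sides, the barrier in electronic energy above the separated molecules in the gas phase comes to 5.7 kcal/mol at B3LYP-D3(BJ)/def2-SVP, 9.3 kcal/mol at M06-2X/6-311+G(d,p) and 9.6 kcal/mol at M06-2X/6-31G(d).

Last come the two ends of the step, the separated partners and the ring product. For these two ends the calculation has a reaction energy in electronic energy between the separate, relaxed molecules of the two sides at B3LYP-D3(BJ)/def2-SVP in the gas phase that comes to -79.4 kcal/mol. Next comes a reaction energy in electronic energy between the separate, relaxed molecules of the two sides at M06-2X/6-311+G(d,p)//B3LYP-D3(BJ)/def2-SVP in the gas phase that comes to -79.9 kcal/mol. The list closes with a reaction energy in electronic energy between the separate, relaxed molecules of the two sides at M06-2X/6-31G(d)//B3LYP-D3(BJ)/def2-SVP in the gas phase that comes to -83.2 kcal/mol.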